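`CC(C)C1(C)C[C:4](=[O+:1][O-:2])C1`

A: The bond to make is C4-O2, and C4-O1 drops to a single bond, in `CC(C)C1(C)C[C:4](=[O+:1][O-:2])C1>>CC(C)[C@]1(C)C[C@@:4]2(C1)[O:1][O:2]2`.

B: The step drawn here, read from left to right, is a closure of a carbonyl oxide to a dioxirane.

A: Start on the left. The reactant carries a four-membered carbon ring, and one ring carbon holds a methyl group and an isopropyl group. C4 is the ring carbon across from that one, and both of its ring neighbours are methylene groups. C4 holds O1 by a double bond. O1 bears the formal positive charge. O2 is bonded to O1 alone and bears the formal negative charge.

B: On the right, C4 holds both oxygens, and the two oxygens are still bonded to each other, so a new ring closes on C4. The carbon ring stays as drawn, and the two rings share C4 alone. Both formal charges are gone, and the methyl and isopropyl groups stay on their carbon.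

A: One new bond, then, and one double bond lost in the drawing. Now the energies and bond orders. Here the level is B3LYP-D3(BJ)/def2-SVP in the gas phase, energies are told in electronic energy and a barrier is measured from the minimum at the reactant end of the path, save where something else is named. Bond orders are Wiberg bond orders in the IAO basis. The path has a single stage.

B: Look at C4-O2 on the climb.

A: 5% into the stretch of the path in which the bonds change, the electronic energy at B3LYP-D3(BJ)/def2-SVP in the gas phase stands at 20.1 kcal/mol above the minimum at the reactant end of the path; C4-O2 is 1.98 Å long (bond order 0.36).

B: Where does the transition state lie?

A: The transition state is reached at 7% of the stretch of the path in which the bonds change.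

B: How high does the climb go?

A: The climb comes out as a barrier of 20.2 kcal/mol above the minimum at the reactant end of the path, in electronic energy at B3LYP-D3(BJ)/def2-SVP in the gas phase. Beside it stands a barrier of 17.5 kcal/mol above the minimum at the reactant end of the path, in electronic energy at ωB97M-V/def2-TZVP//B3LYP-D3(BJ)/def2-SVP in the gas phase.

B: How far has the bond change come at the transition state?

A: Judged by how far the bond change has come at the transition state, 12% (under 40% early, over 60% late), the transition state is early; the per cent of the stretch says where it lies on the way, which is another measure.

B: At what place on the stretch does C4-O2 reach the midway mark of its change?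

A: C4-O2 reaches half of its change at 40% of the stretch of the path in which the bonds change.

B: Then look at C4-O2 once more.

A: 98% into the stretch of the path in which the bonds change, the electronic energy at B3LYP-D3(BJ)/def2-SVP in the gas phase stands at 7.7 kcal/mol below the minimum at the reactant end of the path; C4-O2 is 1.46 Å long (bond order 0.90). And then, the path goes on beyond the point at 98% of that stretch: the energy there is still 13.8 kcal/mol above the minimum at the product end of the path. The step has a -21.5 kcal/mol reaction energy between the minima at the two ends of the path, in electronic energy at B3LYP-D3(BJ)/def2-SVP in the gas phase.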